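Begin with what the forecaster could see: the structures and which bonds change. It had no number from the calculation. You are in the same position, so look at the step as drawn: `C1C[C@@H](CNc2nc(cn(C)c2=O)-c2c3cc(c[n:9]c3[nH]c2)F)OC1.[Br:1][CH2:7]C=C>>c1(-c2cn(C)c(=O)c(NC[C@H]3OCCC3)n2)c[nH]c2c1cc(c[n+:9]2[CH2:7]C=C)F.[Br-:1]`.

In kind, the step is a substitution of halide by a pyridine-type nitrogen.

Read the drawing with me. N9 sits in the six-membered ring of the fused bicycle, and C7 is the methylene carbon of the allyl bromide, bonded to Br1. N9-C7 forms and C7-Br1 breaks. The product carries a positive charge on N9, and bromide stands beside it as an anion.

What can you reason from that alone? The forecaster pictured N9 attacking C7 from the back and expelling bromide. It reasoned that two neutral molecules become a cation and an anion with only the partners themselves to stabilise the growing charge separation. That should push the barrier up. The forecaster expected the vinyl group to overlap with the forming and breaking bonds and so to lower the barrier. The forecaster judged bromide a good leaving group. The forecaster argued that the fused pyrrole ring would make N9 more nucleophilic than the nitrogen of plain pyridine, and that the ring fluorine would take back some of that gain. The large substrate might also help to disperse the positive charge.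

And the adjacent pyrrole hydrogen? It might hold the bromine or the alkene loosely in the reactants, and giving up that attraction should raise the barrier slightly. The forecaster expected C7-Br1 to be stretched well beyond its normal length at the saddle point and N9-C7 to be fairly short.

Now to the calculation.

Structures and energies were taken from a neural network potential, OrbMol v2.

The scale is gas-phase electronic energy, from the two partners' complex, except where stated.

What is the barrier, then? The computation returns a 29.9 kcal/mol barrier. The blind forecast of 22.0 kcal/mol for the barrier turned out 7.9 kcal/mol too low. The path was traced from one starting conformer.

Next, the bonds. Wiberg bond orders and charges come from GFN2-xTB. For reference lengths, look at the two sides of the step: you have a C7-Br1 separation of 1.96 Å at the reactant end of the path, and on the other side you have N9-C7 measuring 1.49 Å at the product end of the path.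

What lies between those two pictures? The saddle point structure carries an N9-C7 bond order of 0.35 at the transition state and a C7-Br1 bond order of 0.45.

Take the new bond, where the optimised geometry has N9-C7 measuring 1.95 Å at the saddle point. The forecast of 2.03 Å for N9-C7 was 0.08 Å too long.

And the bond that breaks? Here the same structure has C7-Br1 at 2.56 Å at the transition state. The forecast of 2.50 Å for C7-Br1 was 0.06 Å too short. The potential imitates ωB97M-V with def2-TZVPD.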